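`COC(OC)[C:2](=[O:5])[N-:9][N+:7]#[C:8]c1ccccc1`

Start with the groups, everyone. C2 is a carbonyl carbon, double-bonded to O5, and it carries a carbon with two methoxy groups on one side and N9 on the other. Next to N9 stands N7, and N7 is triple-bonded to C8, which bears a phenyl group. The whole step, as drawn, is `COC(OC)[C:2](=[O:5])[N-:9][N+:7]#[C:8]c1ccccc1>>COC(OC)[c:2]1[o:5][c:8](-c2ccccc2)[n:7][n:9]1`. What do the formal charges tell you? N9 bears a negative charge and N7 a positive one, side by side, and in the drawn product neither atom bears a formal charge. What has to connect? Walk along the chain from O5 and you pass C2, N9 and N7 to arrive at C8, so a bond from O5 to C8 closes a ring. The product ring holds five atoms: one oxygen, two nitrogens and two carbons.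

Now count the bonds. C8-O5 is the one new bond, and nothing breaks outright: every atom of the reactant stands in the product. The other three changes are changes of order. C2-O5 drops to a single bond. N9-C2 rises to a double bond. C8-N7 drops from a triple bond to a double bond. Where do the substituents end up? The phenyl group stays on C8 and the carbon with its two methoxy groups stays on C2, so both substituted ring carbons are bonded to O5 in the product. How high is the barrier to this closure, then?

No structure was relaxed in a solvent: each number there rests on single points at the gas-phase geometries and is set against the gas phase; energies are electronic, at B3LYP-D3(BJ)/def2-SVP, the barrier counted from the minimum at the reactant end of the path; 0.5 kcal/mol or less counts as about the same. For this closure of the open chain to the ring, the calculation finds a barrier of 5.7 kcal/mol in the gas phase. In the conductor-like model acetonitrile raises the barrier by 1.6 kcal/mol and toluene raises it by 0.9 kcal/mol. In SMD acetonitrile raises the barrier by 1.8 kcal/mol and toluene raises it by 1.5 kcal/mol. The two continuum models part most for toluene: SMD gives a barrier 0.6 kcal/mol higher than the conductor-like model. The phenyl group on C8 and the two methoxy groups on the carbon next to C2 carry none of the changing bonds. The charges are IAO charges. As drawn, C2 is the carbonyl carbon, O5 its oxygen, N9 the nitrogen bonded to C2, N7 the nitrogen bonded to N9, and C8 the carbon bearing the phenyl group; at these atoms C8-O5 forms, N9-C2 rises to a double bond, C8-N7 drops to a double bond and C2-O5 drops to a single bond. Signs aside, the labelled atoms bear about as much charge at the transition state as at the reactant end of the path. Take 100 steps computed alike whose labelled atoms bear about as much charge, signs aside, at the transition state: acetonitrile in the conductor-like model lowers the barrier in 46 of them, leaves it about the same in 36 and raises it in 18; this step is among the 18 with the higher barrier; in SMD acetonitrile raises this step's barrier.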